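`C[C@@H:7]1[CH:5]=[CH:6][CH2:4][S@@:3](=O)[O:1]1`

A methyl group sits on C7 and a doubly bonded oxygen outside the ring sits on S3 in `C[C@@H:7]1[CH:5]=[CH:6][CH2:4][S@@:3](=O)[O:1]1>>C/[CH:7]=[CH:5]/[CH:6]=[CH2:4].O=[S:3]=[O:1]`.

The step drawn here, read from left to right, is a retro-hetero-Diels-Alder loss of sulfur dioxide from a sultine to a diene.

What is the molecule on the left? It is a six-membered ring of O1, S3, C4, C6, C5 and C7, with a double bond between C5 and C6. C4 is a methylene carbon between S3 and C6. C7 carries one hydrogen beside its methyl group and is a stereocentre, as is S3.

What stands on the right? There are two molecules: an open-chain diene with the methyl group on C7 and a methylene end at C4, and sulfur dioxide, which holds S3, O1 and the outside oxygen.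

Which bonds are gone? C4-S3 and C7-O1 break, and the ring opens.

Which double bonds are new? C4-C6 rises to a double bond, and so does C5-C7, which is drawn trans, while C6-C5 drops to a single bond. O1-S3 rises to a double bond.

A reaction energy is the difference between the separate, relaxed molecules of the two sides; the energies are electronic, in the gas phase; the geometries come from B3LYP-D3(BJ)/def2-SVP and stay the same at both levels.

This step's reaction energy reads 7.7 kcal/mol at B3LYP/def2-SVP and 14.7 kcal/mol at B3LYP-D3(BJ)/def2-SVP: the reaction energy shifts by +7.0 kcal/mol.

Within the class, over 326 counted steps, the same change of level shifts the reaction energy by +7.7 kcal/mol in the median, by +6.0 kcal/mol to +8.9 kcal/mol in eight of ten; this step, one of those counted, lies inside that span.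

For a further step of this class, add 7.7 kcal/mol to the value at B3LYP/def2-SVP, and the result estimates that step's reaction energy at B3LYP-D3(BJ)/def2-SVP, with a margin of 1.7 kcal/mol, as far as that span reaches from the median; what the margin covers is the shift's spread among the counted steps, not the error of either level.

Worked on this step, 7.7 kcal/mol plus 7.7 kcal/mol makes 15.4 kcal/mol; the value computed at B3LYP-D3(BJ)/def2-SVP is 14.7 kcal/mol; the two values lie 0.7 kcal/mol apart, inside the margin. A basis as small as def2-SVP describes oxidised sulfur poorly. This step's reaction energy is better taken from ωB97M-V/def2-TZVP, which on the same geometries gives +9.9 kcal/mol.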